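`COc1cccc([C:2]#[N+:8][CH-:9]/[CH:1]=[CH:5]\[CH3:6])c1`

Which bonds among H6, C2 and C6 have to be made and broken in `COc1cccc([C:2]#[N+:8][CH-:9]/[CH:1]=[CH:5]\[CH3:6])c1>>COc1cccc(/[CH:2]=[N:8]/[CH:9]=[CH:1]\[CH:5]=[CH2:6])c1`?

The step drawn here, read from left to right, is a [1,6] shift of hydrogen from a methyl group, cis to the dipole on the far carbon of the vinyl group, to the nitrile carbon of a C-vinyl nitrile ylide, giving a 2-azatriene.

One bond at H6 is new and one is gone: H6-C2 forms and H6-C6 breaks.

What stands on the left? The molecule is an overall neutral ylide with two formal charges, the plus on N8 and the minus on C9, a carbon bearing one hydrogen. C2 and N8 are joined by a triple bond. The chain at C9 holds a cis double bond between C1 and C5 and ends in the methyl carbon C6, which bears H6.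

What stands on the right? The product is an open chain with no formal charge and three double bonds. C6-C5 rises to a double bond, and C6 is now a methylene end. C1-C9 rises to a double bond, drawn cis, with N8 and C5 on one side of it. C5-C1 drops to a single bond. The link between C2 and N8 is drawn here as a double bond.

What sits at the carbon that receives H6? C2 bears a meta-methoxyphenyl ring, and in the product this ring stands trans to C9 across the double bond to N8.

Geometries, harmonic frequencies and energies are all computed at B3LYP-D3(BJ)/def2-SVP in the gas phase; both reaction energies are taken between the reactant and the product, each at its lowest located minimum, the reactant side's energy being taken off the product side's; in this class one molecule becomes another; free energies are for ideal gases at 298.15 K, each species at 1 atm; the entropy term of a correction is minus that temperature times the change of entropy, so a loss of entropy gives it a plus sign.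

This step's reaction energy is -27.0 kcal/mol in electronic energy and -24.8 kcal/mol in free energy: a correction of +2.2 kcal/mol.

As many molecules come out as went in, so free motion is neither won nor lost to speak of: the entropy term alone comes to +1.7 kcal/mol; beside the entropy term stands +0.5 kcal/mol of zero-point energy and thermal enthalpy.

For the 17,607 computed steps of whatever class in which one molecule becomes another, the largest with 26 non-hydrogen atoms, +0.1 kcal/mol is the median correction, and from -1.6 kcal/mol to +3.1 kcal/mol lie four in five; where no class is known, the rule by the count of molecules adds nothing to the electronic reaction energy; keep a margin of 3.0 kcal/mol.

In this one class 166 steps are counted: median correction +2.2 kcal/mol, four fifths of them between +1.3 kcal/mol and +3.2 kcal/mol; this step lies inside that range.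

To estimate the reaction energy in free energy of a further step of this class, add 2.2 kcal/mol to its electronic reaction energy and allow a margin of 1.0 kcal/mol (how far that range reaches from its median: at least four in five of the counted steps stay within that margin); what the margin covers is the correction's spread, not the error of a reaction energy.

This step by the count of molecules: -27.0 kcal/mol unchanged, against -24.8 kcal/mol from the calculation, a gap of 2.2 kcal/mol, inside the count's margin of 3.0 kcal/mol.

The class's rule on this step: -27.0 kcal/mol plus 2.2 kcal/mol gives -24.8 kcal/mol, which is the computed value to the tenth; of the two the class's rule lands nearer.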